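`FC(F)(F)c1ccc(/[CH:8]=[CH:7]\[CH2:4][N:3]=[N+:2]=[N-:5])cc1>>FC(F)(F)c1ccc([C@@H:8]([N:5]=[N+:2]=[N-:3])[CH:7]=[CH2:4])cc1`

`CC(C)(C)/[CH:8]=[CH:7]\[CH2:4][N:3]=[N+:2]=[N-:5]>>CC(C)(C)[C@H:8]([CH:7]=[CH2:4])[N:5]=[N+:2]=[N-:3]`

Each of the two reactions drawn here, read from left to right, is a [3,3]-sigmatropic shift of an allylic azide (Winstein rearrangement).

The single change between the two structures is the group on C8. In the 4-(trifluoromethyl)phenyl member, C8 is bonded to a carbon of a benzene ring that bears a trifluoromethyl group at the para position; in the tert-butyl member, C8 is bonded to the central carbon of a tert-butyl group. Everything else in the two reactants is identical. Each reactant is an allylic azide built on a chain of three carbons, C4, C7 and C8. C7 and C8 are joined by a double bond, and C4 is a methylene carbon that holds the azide through N3. The three nitrogens are linked in the order N3, N2, N5, with N5 at the free end. In both reactions the N3-C4 bond breaks and N5-C8 forms, while C4-C7 rises to a double bond and C7-C8 drops to a single bond. The varied group stands directly on C8, an atom that gains a bond to nitrogen. Each product is again an allylic azide: C8 now carries a hydrogen, the varied group, C7 and N5, and is drawn as a stereocentre; C4 is the methylene end of a terminal alkene; and N3 is the free end of the azide.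

No structure is optimised anew for the other kind of energy: geometries and harmonic frequencies are those of B3LYP-D3(BJ)/def2-SVP; the numbers compared are barriers at B3LYP-D3(BJ)/def2-SVP in the gas phase; for either member a barrier is the height above the reactant at its lowest located minimum; no lower barrier is named where the two lie within 1.0 kcal/mol; for the free energies every molecule counts as an ideal gas at 1 atm and 298.15 K. In electronic energy one finds a barrier of 26.7 kcal/mol for the 4-(trifluoromethyl)phenyl member and of 24.3 kcal/mol for the tert-butyl member; the gap is 2.4 kcal/mol, and the lower barrier is the tert-butyl member's. In free energy the calculation gives 26.9 kcal/mol for the 4-(trifluoromethyl)phenyl member and 24.2 kcal/mol for the tert-butyl member; the gap is 2.7 kcal/mol, and the lower barrier is the tert-butyl member's. The change from electronic energy to free energy moves the 4-(trifluoromethyl)phenyl member's barrier by +0.2 kcal/mol and the tert-butyl member's by -0.1 kcal/mol: the gap (the tert-butyl member's barrier less the 4-(trifluoromethyl)phenyl member's) goes from -2.4 kcal/mol to -2.7 kcal/mol and so moves by 0.3 kcal/mol. With 106 pairs of 82 reactions of this class counted, 0.1 kcal/mol is the median size of a barrier's move and 0.3 kcal/mol that of a gap's; eight of ten gaps move by 0.6 kcal/mol or less; the order that is called in electronic energy, in 92 pairs, stands in free energy in 87, is turned round in none and is too close to call in 5; this pair is one of those counted. With a further pair of the class in view, what the gap is in electronic energy serves as the estimate in free energy, and 0.6 kcal/mol is what eight of ten keep within; against a gap's 0.3 kcal/mol, a barrier's own median move is 0.1 kcal/mol: no more; these numbers are on the change of the kind of energy alone, not on how true the harmonic treatment is. The gap of this pair moves by 0.3 kcal/mol, which lies within the 0.6 kcal/mol of eight in ten; the tert-butyl member has the lower barrier in electronic energy and in free energy alike: the order holds.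

How often such an estimate holds was counted on some computed cases of the class; for further cases it may hold less often.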